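What can be read off the two drawings before anything is calculated? In `CC(=O)[C@@H:6]1[CH2:7][C:1](c2ccccc2)=[N:3]1` and `O=C[C@@H:6]1[CH2:7][C:1](c2ccccc2)=[N:3]1` a four-membered ring carries a phenyl group and a carbonyl group. The ring atoms are C6, C7, C1 and N3. The phenyl group sits on C1, C7 is a methylene, and C6 bears the group that varies: acetyl in one member, formyl in the other. The step of the acetyl member is `CC(=O)[C@@H:6]1[CH2:7][C:1](c2ccccc2)=[N:3]1>>CC(=O)/[CH:6]=[N:3]\[C:1](c1ccccc1)=[CH2:7]`, and the formyl member differs from it in that group alone. C7-C6 breaks, C7-C1 rises to a double bond, N3-C6 rises to a double bond, and C1-N3 drops to a single bond. The varied group thus stands on an atom that loses a bond.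

What should that one change do? The forecaster reasoned that both carbonyl groups would help to spread the density gathering at C6 as C7-C6 stretched. The forecaster thought a formyl carbonyl would be the slightly stronger acceptor, because the methyl of the acetyl group would push density back into its own carbonyl. The forecaster argued that this methyl would also be pushed against the ring framework and the C7 methylene at some energy cost, while a hydrogen would bring no such cost. The forecaster expected the formyl member to have the lower barrier, and it guessed a size for the gap.

To weigh that, the energies need one footing: unless something else is named, an energy here is an electronic energy at ωB97M-V/def2-TZVP on geometries from B3LYP-D3(BJ)/def2-SVP in the gas phase, and a barrier is counted from the reactant at its lowest located minimum. On the direction of the effect, the blind forecast that the formyl member would have the lower barrier holds: the barrier in electronic energy above the reactant at its lowest located minimum at ωB97M-V/def2-TZVP//B3LYP-D3(BJ)/def2-SVP in the gas phase for the acetyl member, 37.1 kcal/mol, is higher than that for the formyl member, 36.0 kcal/mol.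

How large is the gap between the members? The barrier in electronic energy above the reactant at its lowest located minimum at ωB97M-V/def2-TZVP//B3LYP-D3(BJ)/def2-SVP in the gas phase of the formyl member lies 1.1 kcal/mol below that of the acetyl member. The blind forecast of 1.2 kcal/mol for the gap by which the formyl member would lie below the other, both barriers taken in electronic energy above the reactant at its lowest located minimum at ωB97M-V/def2-TZVP//B3LYP-D3(BJ)/def2-SVP in the gas phase, came out 0.1 kcal/mol too large, which counts as a hit.

What has to be known next is the geometry around the carbon that carries the group. How far apart are C7 and C6 at the saddle point of each member? C7-C6 at the transition state of the acetyl member, 2.15 Å, and that bond at the transition state of the formyl member, 2.15 Å, are about the same.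

Where does each saddle point stand on the path from ring to open chain? A yardstick comes first: the bond orders are of Wiberg's kind, in the IAO basis, at B3LYP-D3(BJ)/def2-SVP. The transition state is central in both members.

And where does each step end? The reaction energy in electronic energy between the separate, relaxed molecules of the two sides at ωB97M-V/def2-TZVP//B3LYP-D3(BJ)/def2-SVP in the gas phase for the formyl member, 4.3 kcal/mol, is lower than that for the acetyl member, 5.9 kcal/mol.

One check remains for a sceptic: what do the two barriers look like at the level of the geometries themselves? The barrier in electronic energy above the reactant at its lowest located minimum at B3LYP-D3(BJ)/def2-SVP in the gas phase for the acetyl member, 33.1 kcal/mol, is higher than that for the formyl member, 31.4 kcal/mol.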